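The cyclopropyl member: `C1CC1[N+:7](=[CH2:8])[O-:4].C[C:2]#[C:3]C>>C[C:2]1=[C:3](C)[O:4][N:7](C2CC2)[CH2:8]1`. The phenyl member: `c1ccc([N+:7](=[CH2:8])[O-:4])cc1.C[C:2]#[C:3]C>>C[C:2]1=[C:3](C)[O:4][N:7](c2ccccc2)[CH2:8]1`.

The two reactions drawn here belong to one class: read from left to right, each is a 1,3-dipolar cycloaddition of a nitrone to an alkyne.

One group separates the two structures: the substituent on N7, a cyclopropyl ring in the cyclopropyl member and a phenyl ring in the phenyl member, each attached through a ring carbon. The rest of the drawing is common to both reactions. The nitrone carries a formal positive charge on N7 and a formal negative charge on O4, and N7 is doubly bonded to the methylene carbon C8. Its partner is the alkyne with a triple bond between C2 and C3 and one methyl group on each of these carbons. Two bonds form: C8-C2 forms between the methylene end of the nitrone and one alkyne carbon, and O4-C3 forms between the oxygen and the other. No bond breaks in the drawing. C8-N7 drops to a single bond, and C2-C3, a triple bond in the alkyne, is a double bond in the product. The varied group sits on N7, which takes part in neither new bond and stands directly next to C8 and O4, the two atoms of the nitrone that do. Each product is a five-membered ring of C2, C3, O4, N7 and C8, with methyl groups on C2 and C3 and the varied group on N7.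

Both media use one set of geometries, optimised in the gas phase; gaps of 1.0 kcal/mol or less are left uncalled; the zero of both barriers is the separated molecules; the kind of energy and the level stay the same throughout: electronic energy, at B3LYP-D3(BJ)/def2-SVP. The cyclopropyl member comes to a barrier of 11.7 kcal/mol in the gas phase, the phenyl member to one of 7.4 kcal/mol; the phenyl member's is the lower by 4.3 kcal/mol. In a conductor-like polarizable continuum model of acetonitrile, the cyclopropyl member has a barrier of 14.8 kcal/mol and the phenyl member one of 10.3 kcal/mol; between the two lies a gap of 4.5 kcal/mol, the phenyl member being the lower. Between the gas phase and the conductor-like model of acetonitrile the two barriers move by +3.1 kcal/mol (the cyclopropyl member) and +2.9 kcal/mol (the phenyl member): the gap (the phenyl member's barrier less the cyclopropyl member's) goes from -4.3 kcal/mol to -4.5 kcal/mol and so moves by 0.2 kcal/mol. With 438 pairs of 420 reactions of this class counted, a single barrier moves by a median of 4.0 kcal/mol, the gap of a pair by a median of 0.4 kcal/mol, signs left aside; eight of ten gaps stay within 0.9 kcal/mol; of the 285 pairs whose gap is called in the gas phase, the order in the conductor-like model of acetonitrile is the same in 244, the reverse in 2 and too close to call in 39; this pair is one of those counted. If a further pair of this class is in question, the gap in the conductor-like model of acetonitrile is estimated as the gap in the gas phase, plus or minus 0.9 kcal/mol in eight cases of ten; against a gap's 0.4 kcal/mol, a barrier's own median move is 4.0 kcal/mol: twice as much or more; these numbers leave aside how near the continuum model comes to the truth. With 0.2 kcal/mol, the move of this pair's gap lies within the allowance of 0.9 kcal/mol; the phenyl member has the lower barrier in the gas phase and in the conductor-like model of acetonitrile alike: the order holds.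

How often such an estimate holds was counted on some computed cases of the class; for further cases it may hold less often.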